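Take the reaction as drawn, `C[C:9](C)=[NH:4].O=[CH2:5]>>C[CH:9](C)[NH:4][CH:5]=O`, and you can read the groups straight away: C9 carries two methyl groups and a double bond to N4, N4 carries one hydrogen, and C5 carries a double bond to oxygen and two hydrogens, one of them named H5. A class here gathers steps in which the same bonds change; in this step a carbon-hydrogen bond forms, a carbon-nitrogen bond forms, a carbon-hydrogen bond breaks and a carbon-nitrogen double bond becomes a single bond; its fellow members are steps that start from two molecules, from a public data set, recomputed here. For the class it counts which bonds change and which of them share an atom, nothing else in the molecules; no member has more than 9 non-hydrogen atoms. What are the two molecules? `C[C:9](C)=[NH:4]` is the imine of acetone, and `[CH2:5]=O` is formaldehyde. Which bonds change, and between which atoms? H5 starts on C5, and the C5-H5 bond breaks. That same hydrogen ends up on C9, where the new bond C9-H5 forms. The double bond C9-N4 drops to a single bond. N4 takes up C5 through a new bond, N4-C5. How many atoms make up the reacting set? Four: C9, N4, C5 and H5, and at the saddle point they form a ring of four atoms. What is new in the product, `C[CH:9](C)[NH:4][CH:5]=O`? It is an amide: C9 now bears two methyl groups, the former H5 and N4, and C5 is the carbon of a formyl group on N4. Geometries from B3LYP-D3(BJ)/def2-SVP; on them electronic energies in the gas phase, barriers from the separated molecules. This step's barrier reads 39.8 kcal/mol at B3LYP-D3(BJ)/def2-SVP and 43.1 kcal/mol at ωB97M-V/def2-TZVP, a move by +3.3 kcal/mol. Of its class 32 steps are computed alike: for them that move has a median of +4.4 kcal/mol, and eight of ten lie between +3.1 kcal/mol and +6.6 kcal/mol: this step lies inside that span. Take the barrier at B3LYP-D3(BJ)/def2-SVP of a next step computed alike and add the median of its class; the barrier at ωB97M-V/def2-TZVP should lie within 2.2 kcal/mol of that: the sum lay that near in eight of ten or more of the steps counted. Taken as it is, this step's barrier at B3LYP-D3(BJ)/def2-SVP misses the one at ωB97M-V/def2-TZVP by 3.3 kcal/mol; the class's median added gives a sum of 44.2 kcal/mol, 1.1 kcal/mol away: within the allowance. This step belongs to the 32 steps counted.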